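`Clc1ccccc1[N:5]=[N+:6]=[N-:1].C[C:2]#[C:7]c1ccoc1`

Look first at what sits on the reacting atoms. N5, one end of the azide, carries a benzene ring with a chlorine on the carbon next to the point of attachment. N1, the other end, carries nothing further. On the alkyne, C2 bears a methyl group and C7 bears a furan ring. Here is the step: `Clc1ccccc1[N:5]=[N+:6]=[N-:1].C[C:2]#[C:7]c1ccoc1>>C[c:2]1[n:1][n:6][n:5](-c2ccccc2Cl)[c:7]1-c1ccoc1`.

The step drawn here, read from left to right, is a 1,3-dipolar cycloaddition of an azide to an alkyne.

What has to happen? Two bonds form, N5-C7 and N1-C2. The product holds a new five-membered ring of three nitrogens and two carbons. The saddle point and the minima on both sides were optimised at B3LYP-D3(BJ)/def2-SVP, and every other level you meet today is a single point on those geometries.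

Two questions stay open. How high is the barrier at the level of the geometry, and how far does its value differ from level to level?

What follows is electronic energy at B3LYP-D3(BJ)/def2-SVP in the gas phase, with each barrier counted from the separated molecules, wherever nothing else is named.

Let us take the shifts first, one change of name at a time. Change only the basis set, and in electronic energy in the gas phase, the change from B3LYP-D3(BJ)/def2-SVP to B3LYP-D3(BJ)/6-31G(d)//B3LYP-D3(BJ)/def2-SVP lowers the barrier, counted from the separated molecules, by 2.0 kcal/mol. Hold the basis set of the geometry's level, remove the correction term from the name, and in electronic energy in the gas phase, the change from B3LYP-D3(BJ)/def2-SVP to B3LYP/def2-SVP//B3LYP-D3(BJ)/def2-SVP raises the barrier, counted from the separated molecules, by 10.0 kcal/mol. Make both of those changes at once, and in electronic energy in the gas phase, the change from B3LYP-D3(BJ)/def2-SVP to B3LYP/6-31G(d)//B3LYP-D3(BJ)/def2-SVP raises the barrier, counted from the separated molecules, by 7.9 kcal/mol. What about a second functional on the basis set of the geometry's level? In electronic energy in the gas phase, the change from B3LYP-D3(BJ)/def2-SVP to PBE0-D3(BJ)/def2-SVP//B3LYP-D3(BJ)/def2-SVP moves the barrier, counted from the separated molecules, by 0.4 kcal/mol: the two values count as about the same. And a third functional, on the other basis set? In electronic energy in the gas phase, the change from B3LYP-D3(BJ)/def2-SVP to M06-2X/6-31G(d)//B3LYP-D3(BJ)/def2-SVP raises the barrier, counted from the separated molecules, by 4.7 kcal/mol.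

Now the barriers themselves, in that same order. The reference for all those shifts is a 12.7 kcal/mol barrier in electronic energy above the separated molecules at B3LYP-D3(BJ)/def2-SVP in the gas phase. The change of basis set gives a 10.7 kcal/mol barrier in electronic energy above the separated molecules at B3LYP-D3(BJ)/6-31G(d)//B3LYP-D3(BJ)/def2-SVP in the gas phase. Removing the correction term gives a 22.7 kcal/mol barrier in electronic energy above the separated molecules at B3LYP/def2-SVP//B3LYP-D3(BJ)/def2-SVP in the gas phase. With both changes you find a 20.6 kcal/mol barrier in electronic energy above the separated molecules at B3LYP/6-31G(d)//B3LYP-D3(BJ)/def2-SVP in the gas phase. The second functional gives a 13.1 kcal/mol barrier in electronic energy above the separated molecules at PBE0-D3(BJ)/def2-SVP//B3LYP-D3(BJ)/def2-SVP in the gas phase, and the third gives a 17.4 kcal/mol barrier in electronic energy above the separated molecules at M06-2X/6-31G(d)//B3LYP-D3(BJ)/def2-SVP in the gas phase.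

What about the two ends of the path? Your reference here is a reaction energy of -69.8 kcal/mol in electronic energy between the separate, relaxed molecules of the two sides at B3LYP-D3(BJ)/def2-SVP in the gas phase. The change of basis set gives a reaction energy of -72.0 kcal/mol in electronic energy between the separate, relaxed molecules of the two sides at B3LYP-D3(BJ)/6-31G(d)//B3LYP-D3(BJ)/def2-SVP in the gas phase. Removing the correction term gives a reaction energy of -58.9 kcal/mol in electronic energy between the separate, relaxed molecules of the two sides at B3LYP/def2-SVP//B3LYP-D3(BJ)/def2-SVP in the gas phase. With both changes you find a reaction energy of -61.1 kcal/mol in electronic energy between the separate, relaxed molecules of the two sides at B3LYP/6-31G(d)//B3LYP-D3(BJ)/def2-SVP in the gas phase. The second functional gives a reaction energy of -78.2 kcal/mol in electronic energy between the separate, relaxed molecules of the two sides at PBE0-D3(BJ)/def2-SVP//B3LYP-D3(BJ)/def2-SVP in the gas phase, and the third gives a reaction energy of -75.0 kcal/mol in electronic energy between the separate, relaxed molecules of the two sides at M06-2X/6-31G(d)//B3LYP-D3(BJ)/def2-SVP in the gas phase.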